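Faced with `COc1cccc([CH2:4][C:5](=[O:2])[N-:3][Br:7])c1>>COc1cccc([CH2:4][N:3]=[C:5]=[O:2])c1.[Br-:7]`, a forecaster would think at once of the lone pair on the negatively charged nitrogen, which should push the bromine out as bromide. The step drawn here, read from left to right, is a Hofmann rearrangement of an N-haloamide anion to an isocyanate and a halide ion. As drawn on the left, C4 is the benzylic carbon, bonded to the carbonyl carbon C5, and N3 carries Br7. On the right, C4 is bonded to N3, C5 sits between N3 and O2, and Br7 is a free bromide ion.

The forecaster reasoned that a nitrogen left bare by the bromide would be very unfavourable. It reasoned that the migrating carbon should therefore follow the leaving group in the same motion, with C4, C5 and N3 sharing a three-centre arrangement. The forecaster argued that the aryl ring should stabilise the partial positive charge on the migrating carbon. It judged that the meta methoxy group would add little to that. The forecaster assumed that the negative charge would spread over the oxygen as the cumulene formed. From these points the forecaster guessed a figure for the barrier. The forecaster guessed a length for C4-N3 at the transition state, and it pictured N3-Br7 stretched past its normal length. The forecaster concluded that bond breaking and bond forming would be comparably advanced, and that the transition state would be central.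

Now to the computed structures. The calculation starts the step from an N3-Br7 distance of 1.96 Å at the reactant end of the path and a C4-C5 distance of 1.55 Å. The saddle point between the two sides has a single imaginary frequency of 455i cm-1. The optimised structure there has a C4-N3 distance of 2.13 Å at the transition state. The forecast of 2.05 Å for C4-N3 was 0.08 Å too short, which counts as a hit. For comparison, the isocyanate comes out with a C4-N3 distance of 1.45 Å at the product end of the path. Turning to the bromine, the saddle point has an N3-Br7 distance of 2.57 Å at the transition state, and the forecast of 2.40 Å for N3-Br7 was 0.17 Å too short. The bond that the migrating carbon is leaving shows a C4-C5 distance of 1.78 Å.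

Distances alone leave open how far each bond has come, so bond orders come next. Here, by bond order is meant the Wiberg bond order in the IAO basis, by charge the IAO charge, at B3LYP-D3(BJ)/ma-def2-SVP (with p functions on hydrogen). The saddle point carries C4-N3 with a bond order of 0.25 at the transition state, C4-C5 with a bond order of 0.53 and N3-Br7 with a bond order of 0.31. Around the carbonyl carbon the calculation has C5-N3 with a bond order of 1.77 and C5-O2 with a bond order of 1.61. Measured along the whole change, C4-N3 has covered 24% of the way to its product bond order. For the bond to the migrating carbon's old partner, C4-C5 has covered 43% of the way to its product bond order. At the bromine end, N3-Br7 has covered 66% of the way to its product bond order. Bond breaking is thus further ahead of bond forming than the forecaster had guessed. Over all three, the three forming and breaking bonds have made 44% of their change in bond order on average. As for the look of the saddle point, the blind forecast that the transition state would be central holds: this is a central transition state. The path runs in one stage, and along the path N3-Br7 changes before C4-N3. In the motion across the saddle, of the stretching of the three forming and breaking bonds in the imaginary mode, C4-C5 makes up 43%, and of the stretching of the three forming and breaking bonds in the imaginary mode, N3-Br7 makes up 40%.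

What do the atoms at the bromine end carry? The reactant has -0.11 e on Br7 at the reactant end of the path and -0.58 e on N3. The saddle point has -0.70 e on Br7 at the transition state and -0.37 e on N3.

That leaves the energy. Unless something else is named, an energy here is an electronic energy at ωB97M-V/def2-TZVP on geometries from B3LYP-D3(BJ)/ma-def2-SVP (with p functions on hydrogen) in a conductor-like polarizable continuum model of water, and a barrier is counted from the reactant at its lowest located minimum; the geometries were optimised in that medium too. For the whole step, the calculation has a reaction energy of -35.5 kcal/mol in electronic energy between the separate, relaxed molecules of the two sides at ωB97M-V/def2-TZVP//B3LYP-D3(BJ)/ma-def2-SVP (with p functions on hydrogen) in a conductor-like polarizable continuum model of water. On the effect of the medium, going from the gas phase to a conductor-like polarizable continuum model of water at B3LYP-D3(BJ)/ma-def2-SVP (with p functions on hydrogen), both on the geometries optimised in a conductor-like polarizable continuum model of water, in electronic energy, lowers the barrier, counted from the reactant at its lowest located minimum, by 3.3 kcal/mol. On the height of the climb itself, on the geometries optimised at B3LYP-D3(BJ)/ma-def2-SVP (with p functions on hydrogen), the saddle point's and those of the minima on both sides, the barrier in electronic energy above the reactant at its lowest located minimum in a conductor-like polarizable continuum model of water comes to 14.7 kcal/mol at B3LYP-D3(BJ)/ma-def2-SVP (with p functions on hydrogen), 18.5 kcal/mol at M06-2X/def2-TZVP, 17.0 kcal/mol at PBE0-D3(BJ)/def2-TZVP, 18.7 kcal/mol at ωB97X-D/def2-TZVP and 19.3 kcal/mol at ωB97M-V/def2-TZVP. The blind forecast of 22.0 kcal/mol for the barrier in electronic energy above the reactant at its lowest located minimum at ωB97M-V/def2-TZVP//B3LYP-D3(BJ)/ma-def2-SVP (with p functions on hydrogen) in a conductor-like polarizable continuum model of water was 2.7 kcal/mol too high.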